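The forecaster had before it the two drawn structures, the list of bonds that change, the level of theory and the medium, and no number from the calculation. The reactant is `[H]/[N:7]=[N:4]/[NH:9][C:5](=C)C` and the product is `[H]/[N:7]=[N+:4](\[C:5](=C)C)[NH-:9]`. In the reactant the isopropenyl carbon C5 is attached to N9, the nitrogen at the end of the chain of three that also carries a hydrogen. In the product C5 is attached to the middle nitrogen N4, which is drawn with a positive formal charge, while N9 is drawn with a negative one. The N9-C5 bond breaks and the C5-N4 bond forms, and N4 and N9 stay joined to each other throughout.

The forecaster pictured a bridged arrangement in which C5 would touch both nitrogens at once. It reasoned that the lone pairs on the two nitrogens would repel the migrating carbon, and that the separation of charge in the product should place it at a much greater energy than the reactant. The forecaster argued that a carbon group moving between two nitrogens would find no good means of stabilising the bridge. It thought that the trigonal carbon could keep some conjugation with its own double bond, and that this would ease the cost only slightly. A very high barrier was therefore expected. The forecaster inferred that the transition state should lie late because the product was expected to be strongly uphill. In the bridge the forming bond was expected to be fairly well developed and the breaking bond to be stretched further, so that the carbon would sit closer to the nitrogen it approaches.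

Geometry comes before energy. As to the course of the path, the path has a single stage. At its reactant end the optimised structure has an N9-C5 distance of 1.40 Å at the reactant end of the path, and at the other end a C5-N4 distance of 1.48 Å at the product end of the path. The saddle point, which carries a single imaginary frequency of 729i cm-1, shows a C5-N4 distance of 1.62 Å at the transition state. The forecast of 1.85 Å for C5-N4 was 0.23 Å too long. For the bond to the departing nitrogen the calculation finds an N9-C5 distance of 1.78 Å. On this second distance, the forecast of 1.95 Å for N9-C5 was 0.17 Å too long.

How far each bond has come is a matter of bond order, and here charges are IAO charges and bond orders are Wiberg bond orders in the IAO basis, at B3LYP-D3(BJ)/def2-SVP. In these terms C5-N4 stands at 68% of its change in bond order at the transition state, and N9-C5 stands at 57% of its change in bond order. For the pair, the two forming and breaking bonds have made 63% of their change in bond order on average. Regarding the place of the saddle point on the path, the blind forecast that the transition state would be late holds: the saddle point is late.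

The energies remain, and a convention is needed for them: the level is M06-2X/def2-TZVP//B3LYP-D3(BJ)/def2-SVP in the gas phase and the energies are given in electronic energy, unless something else is named; a barrier is counted from the minimum at the reactant end of the path. Between its two ends the path has a 24.1 kcal/mol reaction energy in electronic energy between the minima at the two ends of the path at M06-2X/def2-TZVP//B3LYP-D3(BJ)/def2-SVP in the gas phase. The choice of functional can be examined on fixed geometries with two other levels, which give a 72.5 kcal/mol barrier in electronic energy above the minimum at the reactant end of the path at B3LYP-D3(BJ)/def2-SVP in the gas phase and a 72.6 kcal/mol barrier in electronic energy above the minimum at the reactant end of the path at ωB97M-V/def2-TZVP//B3LYP-D3(BJ)/def2-SVP in the gas phase. The reference value for the climb is a 72.7 kcal/mol barrier in electronic energy above the minimum at the reactant end of the path at M06-2X/def2-TZVP//B3LYP-D3(BJ)/def2-SVP in the gas phase. The blind forecast of 55.0 kcal/mol for the barrier in electronic energy above the minimum at the reactant end of the path at M06-2X/def2-TZVP//B3LYP-D3(BJ)/def2-SVP in the gas phase was 17.7 kcal/mol too low.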